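I start where I always start, with the drawing: `Clc1ccc([C:1]#[N+:4][S-:3])cc1.NC(=O)[CH:7]=[CH2:6]>>NC(=O)[C@@H:7]1[C:1](c2ccc(Cl)cc2)=[N:4][S:3][CH2:6]1`. C1 carries a phenyl ring with chlorine in the para position, and it is tied by a triple bond to N4. N4 holds the formal positive charge, and next to it sits S3 with the formal negative charge and nothing else attached. On the other partner, C7 carries the primary amide group, and its neighbour C6 is a bare methylene end with only hydrogens on it. So the aryl-bearing carbon meets the amide-bearing carbon, and the sulfur meets the unsubstituted end. The chlorine and the amide group stand outside the bonds that change.

As drawn, two bonds form, C1-C7 and S3-C6. C1-N4 goes from a triple bond to a double bond, and C7-C6 drops to a single bond. N4 and S3 stay joined, S3 gains C6 as its second neighbour, and no formal charge remains. The product has a five-membered ring made of three carbons, one nitrogen and one sulfur, with the aryl group and the amide group on neighbouring ring carbons.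

The step drawn here, read from left to right, is a 1,3-dipolar cycloaddition of a nitrile sulfide to an alkene.

That much the drawing gives me. What it leaves open is what I want from the calculation. Where along the path does the transition state lie? How high is it? Do the two new bonds change together, or one after the other? And how much energy separates the two ends?

Unless something else is named, an energy here is an electronic energy at B3LYP-D3(BJ)/def2-SVP in the gas phase, and a barrier is counted from the complex of the two partners. By bond order is meant the Wiberg bond order in the IAO basis, by charge the IAO charge.

The things to look at are the two gaps that have to close, the one between C1 and C7 and the one between S3 and C6. In the calculation, at 2% of the stretch of the path in which the bonds change the electronic energy at B3LYP-D3(BJ)/def2-SVP in the gas phase is 4.8 kcal/mol above the complex of the two partners, with C1-C7 at 2.74 Å (bond order 0.04), S3-C6 at 2.98 Å (0.08).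

Now the top of the climb. The transition state comes at 42% of the stretch of the path in which the bonds change. Judged by how far the bond changes have come, the transition state is early. The calculation finds a 10.6 kcal/mol barrier in electronic energy above the complex of the two partners at B3LYP-D3(BJ)/def2-SVP in the gas phase. Beside it stands a 12.8 kcal/mol barrier in electronic energy above the complex of the two partners at ωB97M-V/def2-TZVP//B3LYP-D3(BJ)/def2-SVP in the gas phase.

Next I compare the two new bonds with each other at that top. S3-C6 and C1-C7 are about equally far along at the transition state.

The same two gaps are worth reading once more, on the other side of the top. Going on along the path, at 50% of the stretch of the path in which the bonds change the electronic energy at B3LYP-D3(BJ)/def2-SVP in the gas phase is 9.8 kcal/mol above the complex of the two partners, with C1-C7 at 2.18 Å (bond order 0.38), S3-C6 at 2.55 Å (0.41).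

The point at 50% of that stretch is not the path's end: its energy stands 44.2 kcal/mol above the minimum at the product end of the path. The calculation puts the step at a reaction energy of -34.4 kcal/mol in electronic energy between the minima at the two ends of the path at B3LYP-D3(BJ)/def2-SVP in the gas phase.

Where along the stretch does each new bond reach its midpoint? C1-C7 is half changed at 56% of the stretch of the path in which the bonds change, and S3-C6 is half changed at 55% of that stretch.

And does the path break into separate stages? The path has a single stage. For steps of this kind the more reliable ωB97M-V/def2-TZVP puts the reaction energy about 10 kcal/mol lower than B3LYP-D3(BJ)/def2-SVP does, which would make it about -44 kcal/mol for this step.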